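The forecaster saw the two drawn reactants, the drawn product, the list of bonds that change and the question asked of them; it saw no geometry, no energy and no bond order from any calculation. What the drawings show is quickly told. The reaction is `Br[c:7]1[cH:8][cH:2]o[cH:1]1.CS(=O)(=O)[C:9](C)=[CH2:5]>>CS(=O)(=O)[C@@:9]1(C)[C@H:2]2O[C@H:1]([C:7](Br)=[CH:8]2)[CH2:5]1`, and partner A is `Br[c:7]1[cH:8][cH:2]o[cH:1]1`, which bears C1, C2, C7 and C8, and partner B is `[CH2:5]=[C:9](C)S(C)(=O)=O`, which bears C5 and C9. Partner A is a five-membered ring with one oxygen atom, C1 and C2 being the two carbon atoms joined to that oxygen, and with bromine on C7. In partner B the carbon C5 is a methylene end, while C9 bears a methyl group and the methylsulfonyl group. C1-C5 forms and C2-C9 forms, so a new six-membered carbon ring closes, bridged by the oxygen atom. In the drawn product the one remaining double bond of the former ring lies between C7 and C8, and the C5-C9 double bond has become a single bond. The saddle point located for this step is the exo one, and its reacting atoms form a ring of six.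

From these drawings the forecaster reasoned toward two unequal lengths. It reasoned that the sulfonyl group should polarise the alkene, so that the methylene end would be the place where bonding sets in. It expected an unsubstituted C5 to come close to C1 with ease. For C2-C9 the forecaster argued that a carbon with no hydrogen left would keep its distance, and that the sulfonyl group could steady negative character growing on C9. The forecaster concluded that the contact at the methylene end would stand near an ordinary forming distance, and that the contact at the substituted carbon would be much extended. On the barrier the forecaster thought that the ring of partner A would have to give up its cyclic stabilisation, and that the bromine on C7 would do the diene no service. It expected a heat of reaction of middling size, so that the transition state should sit about midway along the path.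

The geometry comes before any energy. At the optimised saddle point the methylene end gives C1-C5 at 1.96 Å at the transition state. For this contact, the forecast of 2.15 Å for C1-C5 is 0.19 Å longer than the calculated value. The bond to the substituted carbon appears as C2-C9 at 2.35 Å. The forecast of 2.70 Å for C2-C9 is 0.35 Å longer than the calculated value. At the far end of the path the same two contacts have settled to C1-C5 at 1.56 Å at the product end of the path and C2-C9 at 1.59 Å.

How far the electrons have gone along with the atoms is a separate question, and a convention is needed for it: the charges are IAO charges and the bond orders are of Wiberg's kind, in the IAO basis, at B3LYP-D3(BJ)/def2-SVP. By this count C1-C5 has made 55% of its change in bond order at the transition state, and C2-C9 has made 35% of its change in bond order. As a single figure for the pair, on average the two forming bonds stand at 45% of their change in bond order. Regarding the place of the saddle point on the path, the blind forecast that the transition state would be central holds: the transition state is central. The calculation adds that partner A has given up 0.16 e of charge at the transition state.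

There remain the energies, and their convention is stated once: energies are given in enthalpy at ωB97M-V/def2-TZVP//B3LYP-D3(BJ)/def2-SVP in the gas phase, unless something else is named, and a barrier is counted from the separated molecules. The whole step closes with a reaction energy of -15.9 kcal/mol in enthalpy between the separate, relaxed molecules of the two sides at ωB97M-V/def2-TZVP//B3LYP-D3(BJ)/def2-SVP in the gas phase. A split of the climb into its parts is available at the level of the geometry only. Bending the ring costs 20.8 kcal/mol of electronic energy to distort partner A into its transition-state shape at B3LYP-D3(BJ)/def2-SVP in the gas phase. The alkene needs 15.9 kcal/mol of electronic energy to distort partner B into its transition-state shape at B3LYP-D3(BJ)/def2-SVP in the gas phase. Against these stands an electronic interaction energy of -24.8 kcal/mol between the two distorted partners at the transition state at B3LYP-D3(BJ)/def2-SVP in the gas phase. The medium was also varied: going from the gas phase to the SMD (solvation model based on density) continuum model of acetonitrile at B3LYP-D3(BJ)/def2-SVP, in electronic energy, moves the barrier, counted from the separated molecules, by 0.4 kcal/mol, which counts as about the same. The functional matters for the number one quotes, and two of the alternatives mark out the range. One is a 12.6 kcal/mol barrier in enthalpy above the separated molecules at B3LYP-D3(BJ)/def2-SVP in the gas phase. Another is an 18.3 kcal/mol barrier in enthalpy above the separated molecules at M06-2X/def2-TZVP//B3LYP-D3(BJ)/def2-SVP in the gas phase. The reference value of this discussion is an 18.1 kcal/mol barrier in enthalpy above the separated molecules at ωB97M-V/def2-TZVP//B3LYP-D3(BJ)/def2-SVP in the gas phase. The blind forecast of 22.0 kcal/mol for the barrier in enthalpy above the separated molecules at ωB97M-V/def2-TZVP//B3LYP-D3(BJ)/def2-SVP in the gas phase lies 3.9 kcal/mol over the calculated value.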